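What can be read off the drawings before any number is asked for? The first partner, `N=[C:1]=[CH:2][CH3:3]`, is a cumulated chain: an imine nitrogen bearing hydrogen sits on C1, C1 is doubly bonded to C2, and C2 carries one hydrogen and the methyl carbon C3, from which H3 is taken. The second partner, `[NH:5]=[CH2:7]`, has only hydrogens on its two heavy atoms, the methylene carbon C7 and the nitrogen N5. The product `[H]/N=[C:1]1/[CH:2]([CH2:7][NH2:5])[CH2:3]1` holds a three-membered ring of C1, C2 and C3, with the imine nitrogen still outside the ring on C1 and an aminomethyl arm on C2. So C2-C7 forms, N5-H3 forms, C3-H3 breaks and C3-C1 closes the small ring. C7-N5 drops to a single bond, and C2-C1 drops to a single bond. The reacting atoms make a ring of six at the transition state.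

What would one say from the structures alone? The forecaster reasoned that the hydrogen shift and the new link to the imine carbon should go like an ene reaction. It reasoned that the closure of the small ring would cost much and would have nothing to push it until the hydrogen had largely left C3. The hydrogen's arrival on N5 was therefore expected to come before the closure, which should follow as a second stage past the saddle. The forecaster judged that the saddle should lie midway in the overall progress. The barrier was expected to be high, since the forecaster thought the methyl group a reluctant hydrogen source and the imine a weak partner for it.

Two conventions have to be known before the path can be followed. On the energies, what follows is electronic energy at B3LYP-D3(BJ)/def2-SVP in the gas phase wherever nothing else is named, with each barrier counted from the complex of the two partners. On the bonds, bond orders are Wiberg bond orders in the IAO basis.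

Where do the four atom pairs stand near the reactant end of the stretch? There, at 24% of the stretch of the path in which the bonds change the electronic energy at B3LYP-D3(BJ)/def2-SVP in the gas phase is 35.0 kcal/mol above the complex of the two partners, with C3-C1 at 2.34 Å (bond order 0.05), N5-H3 at 1.81 Å (0.08), C2-C7 at 1.95 Å (0.36), C3-H3 at 1.10 Å (0.86).

How high is the top, and where is it? The path passes over a 53.4 kcal/mol barrier in electronic energy above the complex of the two partners at B3LYP-D3(BJ)/def2-SVP in the gas phase. On the same geometry the second method yields a 60.5 kcal/mol barrier in electronic energy above the complex of the two partners at ωB97M-V/def2-TZVP//B3LYP-D3(BJ)/def2-SVP in the gas phase. Regarding the height, the blind forecast of 40.0 kcal/mol for the barrier in electronic energy above the complex of the two partners at B3LYP-D3(BJ)/def2-SVP in the gas phase was 13.4 kcal/mol too low. As for the location, the transition state comes at 46% of the stretch of the path in which the bonds change. The blind forecast that the transition state would be central holds: judged by how far the bond changes have come, the transition state is central.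

What is left to do on the product side? The pairs to watch are again the closing ring bond and the hydrogen between its two neighbours: at 74% of the stretch of the path in which the bonds change the electronic energy at B3LYP-D3(BJ)/def2-SVP in the gas phase is 35.3 kcal/mol above the complex of the two partners, with C3-C1 at 2.08 Å (bond order 0.63), N5-H3 at 1.03 Å (0.86), C2-C7 at 1.58 Å (0.91), C3-H3 at 2.03 Å (0.06).

Which sequence does the calculation settle? For the two carbon-carbon bonds, along the path C2-C7 changes before C3-C1. For the hydrogen's arrival against the ring closure, the blind forecast that N5-H3 would change before C3-C1 along the path has the numbers leaning in its favour: they put N5-H3 ahead, though not by enough on every measure for a firm call. On the number of phases, the forecast that the path would run in two stages does not hold: along the path the bonds change in one stage.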